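Read from the structures as drawn, the reaction is `CC[N:5]=[N+:7]=[N-:2].C[C:1]#[C:4]c1ncco1>>CC[n:5]1[n:7][n:2][c:4](-c2ncco2)[c:1]1C`, and its reacting atoms carry these groups: an ethyl group sits on N5, a methyl group sits on C1, and C4 carries an oxazole ring, joined through the ring carbon that lies between the ring oxygen and the ring nitrogen. N7 and N2 bear no group: N7 is bonded to N5 and N2 alone, and N2 is bonded to N7 alone. In the azide, `CC[N:5]=[N+:7]=[N-:2]`, N7 carries a formal positive charge and N2 a formal negative charge, and the chain of three nitrogens ends in the ethyl group on one side and in bare N2 on the other. The partner, `C[C:1]#[C:4]c1ncco1`, has C1 and C4 joined by a triple bond, with a substituent on each of the two carbons; neither alkyne carbon bears a hydrogen. As drawn, from left to right, this step is a 1,3-dipolar cycloaddition of an azide to an alkyne. Two bonds form in this step, N5-C1 and N2-C4, and the drawing shows no bond that breaks. Each new bond joins an end of the nitrogen chain to one carbon of the triple bond. N5, the nitrogen with the ethyl group, bonds to C1, the carbon with the methyl group; N2, the nitrogen with no substituent, bonds to C4, the carbon with the oxazole ring. The product, `CC[n:5]1[n:7][n:2][c:4](-c2ncco2)[c:1]1C`, is a triazole: a ring of five atoms, three nitrogens and two carbons, with N5 bonded to N7, N7 to N2, N2 to C4, C4 to C1 and C1 to N5. N5-N7, drawn double in the azide, drops to a single bond when the product ring is written with localised double bonds, and C1-C4, a triple bond in the alkyne, becomes a bond of that ring. The formal charges of the azide are gone from the product as drawn. The ethyl group, the methyl group and the oxazole ring are carried through unchanged as drawn. At the saddle point the reacting atoms form a ring of five atoms. A path was followed from it down to both ends. Energies are electronic, at B3LYP-D3(BJ)/def2-SVP in the gas phase, counted from the complex of the two partners; how far a bond has come means the share made of its change in Wiberg bond order between the path's two ends. This step's barrier is 21.6 kcal/mol and its reaction energy -70.5 kcal/mol. The saddle point has N5-C1 at 2.19 Å (bond order 0.27) and N2-C4 at 2.24 Å (bond order 0.27). At the saddle point the two forming bonds have come 21% of their way on the mean; its class, 204 steps computed alike, has a median of 22%, with eight of ten from 21% to 24%: this step lies at the lower edge of that span, within a point of its end. Cut in two at their median reaction energy, -66.6 kcal/mol, these steps stand so: the more downhill half has its saddle points at a median of 21%, the other half at 22%: within a point of each other: in this class the two halves do not part; this step is of the more downhill half. Over 167 classes computed alike the classes' saddle points lie at a median of 26% in the most downhill third of the classes, by their median reaction energies (-107.9 kcal/mol to -35.0 kcal/mol), of 39% in the middle third and of 51% in the third at the uphill end (-7.8 kcal/mol to +38.4 kcal/mol); this step's class, at -66.6 kcal/mol, stands in the first third; for related steps textbooks know this direction, the more downhill the earlier the saddle point, as the Hammond postulate. A next step of this step's class has 2 points to allow for around the class's median: eight of ten or more of its steps keep within that.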